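Notes on this step, groups first: `C(CCCC#CC#C)/[CH:2]=[CH:7]/C(=O)NCC(C)C.C1[CH:3]=[CH:8][CH:6]=[CH:9]1.c1c(NC(Nc2cc(C(F)(F)F)cc(c2)C(F)(F)F)=S)cc(C(F)(F)F)cc1C(F)(F)F>>N(CC(C)C)C([C@@H:7]1[C@H:3]2C[C@@H:9]([C@H:2]1CCCCC#CC#C)[CH:6]=[CH:8]2)=O.c1c(cc(cc1C(F)(F)F)C(F)(F)F)NC(=S)Nc1cc(C(F)(F)F)cc(c1)C(F)(F)F`. C2 and C7 are the two alkene carbons of the substrate. C7 carries the amide carbonyl group, and the amide nitrogen bears an isobutyl group. C2 carries the long chain, which ends in two triple bonds. The cyclopentadiene is a five-membered ring. C9 and C3 are its diene termini, with C6 and C8 between them and the methylene joining C9 to C3. The diaryl thiourea appears unchanged on both sides.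

Two bonds form, C2-C9 and C7-C3. C2-C7 becomes a single bond, C9-C6 and C8-C3 each drop to a single bond, and C6-C8 turns into a double bond. The reaction is a Diels-Alder reaction of an unsaturated carbonyl compound with a thiourea or squaramide beside it.

From the structures one would expect the amide to be a weak acceptor, since nitrogen donation should reduce the demand of the carbonyl group. The forecaster expected the chain on C2 to lower the reactivity of the alkene further. It reasoned that two weak contacts from the electron-poor thiourea to the carbonyl oxygen would partly offset this. The reactive, pre-organized diene should also help, and the forecaster weighed these factors into one figure for the barrier.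

For the geometry, the forecaster argued that polarization of the alkene would make C2 the electrophilic end. C9 should then bond to C2 ahead of the other pair, giving a shorter C2-C9 and a longer C7-C3 at the saddle. The weak contacts should increase this asynchrony, while the chain on C2 should temper it. The forecaster concluded that the asynchrony would be moderate.

Now the geometry itself. The computed structure has lengths of 2.06 Å for C2-C9 and 2.38 Å for C7-C3 at the transition state. The guess of 2.15 Å for C2-C9 proved 0.09 Å too long. On C7-C3, the guess of 2.40 Å for C7-C3 ended up 0.02 Å too long. For scale, the finished bonds show C2-C9 at 1.56 Å in the path's last minimum and a C7-C3 distance of 1.57 Å at the end of the path.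

What about the electrons in these bonds? Bond orders are Wiberg's, from GFN2-xTB. The two new contacts show C2-C9 with a bond order of 0.40 in the transition structure and C7-C3 with a bond order of 0.24. The alkene unit of the substrate has C2-C7 with a bond order of 1.45. The diene frame has C9-C6 with a bond order of 1.43, C6-C8 with a bond order of 1.39 and C8-C3 with a bond order of 1.51.

How high is the step? OrbMol v2 (a neural network potential) yielded energies and structures. The potential was fitted to ωB97M-V/def2-TZVPD. Geometries and energies both include a correction from a small network taught on related steps at the potential's target DFT level. The scale is gas-phase electronic energy, from the path's first minimum; at the start of the path the molecules lie together as a single complex. The climb comes out as a 19.6 kcal/mol barrier. The blind guess of 19.0 kcal/mol for the barrier turned out 0.6 kcal/mol too low. On the product side, the calculation returns an energy change of -22.2 kcal/mol between the minima at either end, the products lying together as one complex. The barrier is counted from one arrangement and conformer of the partners, and a lower one is not ruled out. The drawing leaves out a hydrogen bond from a hydrogen on nitrogen of the diaryl thiourea to a carbonyl oxygen, present at all three points. A hydrogen bond that is not drawn joins another hydrogen on nitrogen of the diaryl thiourea to a carbonyl oxygen at all three points. The carbonyl group on the alkene lies under the diene (endo), and the other approach is not told here.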